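Put yourself where the forecaster stood. It could see the structures, the bonds that change, the level of theory, the medium and the questions asked; it could see no number of the calculation. Here is the step as drawn: `CC(C)(C)O[C:1]1=[CH:9][C:6](=O)[CH2:2]1>>CC(C)(C)O[C:1]([CH:9]=[C:6]=O)=[CH2:2]`.

What do you see on the left? A four-membered ring of C1, C9, C6 and C2. C6 carries the carbonyl oxygen, C1 carries the tert-butoxy group through its oxygen, and C1 and C9 share the ring double bond. C2 is a methylene carbon that joins C6 to C1. And on the right? The ring is gone. C6-C2 breaks, C1-C2 rises to a double bond, C9-C1 drops to a single bond, and C6-C9 rises to a double bond, next to the carbonyl group of the ketene. The step drawn here, read from left to right, is an electrocyclic ring opening of a cyclobutenone to a vinylketene.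

How high should the climb be? The forecaster reasoned that the oxygen on C1 would conjugate with the growing C1-C2 double bond and with the ketene. It reasoned that this oxygen would push electron density toward C2 as C6-C2 stretched, and that this would bring the barrier a little below that of a bare cyclobutenone. The forecaster judged that the stretching and torsion needed before that conjugation was built would still cost energy. From this it guessed a figure for the barrier. And the breaking bond? The forecaster expected C6-C2 to be clearly stretched at the transition state, with the methylene already partly rotated. Where on the path should that point lie? The forecaster reasoned that a vinylketene of comparable energy to the reactant would put the transition state centrally between the two ends, neither early nor late.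

Now you can turn to the calculation. Unless something else is named, an energy here is an electronic energy at ωB97M-V/def2-TZVP on geometries from B3LYP-D3(BJ)/def2-SVP in the gas phase, and a barrier is counted from the minimum at the reactant end of the path. How high is the climb, then? The calculation arrives at a barrier in electronic energy above the minimum at the reactant end of the path at ωB97M-V/def2-TZVP//B3LYP-D3(BJ)/def2-SVP in the gas phase that comes to 28.0 kcal/mol. The blind forecast of 28.0 kcal/mol for the barrier in electronic energy above the minimum at the reactant end of the path at ωB97M-V/def2-TZVP//B3LYP-D3(BJ)/def2-SVP in the gas phase is exactly the calculated value and counts as a hit. For the whole step you get an 8.2 kcal/mol reaction energy in electronic energy between the minima at the two ends of the path at ωB97M-V/def2-TZVP//B3LYP-D3(BJ)/def2-SVP in the gas phase. At this level the vinylketene lies higher than the forecaster's guess of an energy comparable to the reactant's. What does the path look like between its two ends? The path runs in one stage.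

Next, the breaking bond. You start from a C6-C2 distance of 1.57 Å at the reactant end of the path, and the saddle point shows a C6-C2 distance of 2.16 Å at the transition state. The forecast of 2.15 Å for C6-C2 is 0.01 Å shorter than the calculated value and counts as a hit.

How far have the bonds come at that point? The charges are IAO charges and the bond orders are of Wiberg's kind, in the IAO basis, at B3LYP-D3(BJ)/def2-SVP. The transition state has C6-C2 with a bond order of 0.40 at the transition state, and C6-C2 stands at 60% of its change in bond order. Around the ring you find C6-C9 with a bond order of 1.40, C1-C2 with a bond order of 1.32 and C9-C1 with a bond order of 1.26. So which look does the transition state have? The blind forecast that the transition state would be central holds: this is a central transition state.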